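At the reactant end of the path stands the anion `c1ccc(Oc2cc[c:3]3c(c2)[c:5]([C:8](=[O:2])[O-:4])[n:10][o:6]3)cc1`, with all its bonds as drawn. It holds a five-membered ring fused to a benzene ring, and the benzene ring bears a phenoxy group. Inside the five-membered ring, C5 is joined to N10, N10 to O6, and O6 to C3, and C3 is one of the two carbons shared with the benzene ring. Outside that ring, C5 carries a carboxylate group: C8 is joined to O2 and O4, and the negative charge stands on O4.

The whole step as drawn is `c1ccc(Oc2cc[c:3]3c(c2)[c:5]([C:8](=[O:2])[O-:4])[n:10][o:6]3)cc1>>[O:2]=[C:8]=[O:4].c1ccc(Oc2cc[c:3]([O-:6])c([C:5]#[N:10])c2)cc1`. The step drawn here, read from left to right, is a Kemp decarboxylation, in which a 1,2-benzisoxazole-3-carboxylate loses carbon dioxide as the N-O bond breaks, drawn as one step. On the right stand carbon dioxide, `[O:2]=[C:8]=[O:4]`, and the phenolate `[N:10]#[C:5]c1cc(Oc2ccccc2)cc[c:3]1[O-:6]`. There C5 and N10 make up a cyano group, and the negative charge stands on O6, still bound to C3. Two bonds break, C8-C5 and N10-O6. O4-C8 rises to a double bond in carbon dioxide, and C5-N10 rises to a triple bond in the cyano group. Two things are open here: where on the path the transition state lies, and whether the two bonds change together or one after the other.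

The level is B3LYP-D3(BJ)/ma-def2-SVP (with p functions on hydrogen) in a conductor-like polarizable continuum model of acetonitrile, the energies are given in electronic energy and a barrier is counted from the minimum at the reactant end of the path, unless something else is named; the geometries were optimised in that medium too. By bond order is meant the Wiberg bond order in the IAO basis, by charge the IAO charge. The two bonds to look at are C8-C5 and N10-O6. 3% into the stretch of the path in which the bonds change, the electronic energy at B3LYP-D3(BJ)/ma-def2-SVP (with p functions on hydrogen) in a conductor-like polarizable continuum model of acetonitrile stands at 4.1 kcal/mol above the minimum at the reactant end of the path; C8-C5 is 1.56 Å long (bond order 0.87), N10-O6 is 1.48 Å long (0.97).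

C5 holds one end of C8-C5, and its neighbour N10 holds one end of N10-O6. Do these two bonds change together, or one after the other? Along the path N10-O6 changes before C8-C5. At which point of the stretch is each bond half changed? N10-O6 is half changed at 43% of the stretch of the path in which the bonds change, and C8-C5 is half changed at 59% of that stretch. The path has a single stage.

Where does the transition state lie? The transition state comes at 56% of the stretch of the path in which the bonds change. The climb to it comes out as a barrier that comes to 21.0 kcal/mol above the minimum at the reactant end of the path, in electronic energy at B3LYP-D3(BJ)/ma-def2-SVP (with p functions on hydrogen) in a conductor-like polarizable continuum model of acetonitrile. Beside it stands a barrier that comes to 28.8 kcal/mol above the minimum at the reactant end of the path, in electronic energy at ωB97M-V/def2-TZVP//B3LYP-D3(BJ)/ma-def2-SVP (with p functions on hydrogen) in a conductor-like polarizable continuum model of acetonitrile.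

Which of the two breaking bonds has come further at the transition state? At the transition state, C8-C5 is less advanced than N10-O6. And is that transition state early, central or late? Early or late is judged here by the bond orders: on average the two breaking bonds have come 56% of their way at the transition state (early under 40%, late over 60%), which makes it central; the place on the way, in per cent of the stretch, is a second measure.

The atoms to look at next are C8, C5, N10 and O6. 76% into the stretch of the path in which the bonds change, the electronic energy at B3LYP-D3(BJ)/ma-def2-SVP (with p functions on hydrogen) in a conductor-like polarizable continuum model of acetonitrile stands at 16.5 kcal/mol above the minimum at the reactant end of the path; C8-C5 is 2.02 Å long (bond order 0.24), N10-O6 is 2.30 Å long (0.15).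

The point at 76% of that stretch is not the path's end: its energy stands 39.3 kcal/mol above the minimum at the product end of the path. The step comes out with a reaction energy that comes to -22.8 kcal/mol between the minima at the two ends of the path, in electronic energy at B3LYP-D3(BJ)/ma-def2-SVP (with p functions on hydrogen) in a conductor-like polarizable continuum model of acetonitrile.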